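The bonds to make and break in `C/[N:1]=[C:5](\c1ccccc1F)[O:4][c:8]1ccccc1>>C[N:1]([C:5](c1ccccc1F)=[O:4])[c:8]1ccccc1`: C8-N1 has to form and C8-O4 has to break. I read the left structure now. C8 is a carbon of the plain phenyl ring, and it is bound to O4. O4 is bound to C5. C5 carries the ring with the fluorine on it and a double bond to N1. N1 carries the methyl group and has two neighbours in all.

Now the right structure. C8 is bound to N1, and N1 has three neighbours: the methyl carbon, C5 and C8. O4 has C5 as its one neighbour. So the phenyl ring has moved from O4 to N1. That settles the rest of the drawing. C5-N1 drops to a single bond. O4-C5 rises to a double bond. The methyl group stays on N1 in both structures. The fluorine stays on its ring in both structures. C5 keeps N1 and O4 as neighbours on both sides. I am done with the drawings, and the atoms to watch are C8, N1 and O4.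

The step drawn here, read from left to right, is a Chapman rearrangement.

I fix my terms before I touch a number. Unless something else is named, an energy here is an electronic energy at B3LYP-D3(BJ)/def2-SVP in the gas phase, and a barrier is counted from the minimum at the reactant end of the path. The bond orders are of Wiberg's kind, in the IAO basis. The path has a single stage.

I start the walk at the reactant end, with my eye on C8. Where does the transition state lie? The transition state comes at 47% of the stretch of the path in which the bonds change. Judged by how far the bond changes have come, the transition state is central.

C8 has two partners to deal with, N1 and O4. What lengths and bond orders do C8-N1 and C8-O4 have at that point? At 47% of the stretch of the path in which the bonds change the electronic energy at B3LYP-D3(BJ)/def2-SVP in the gas phase is 40.2 kcal/mol above the minimum at the reactant end of the path, with C8-N1 at 1.82 Å (bond order 0.51), C8-O4 at 1.69 Å (0.58).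

I want the height of this pass in plain terms, and I want it at both levels of the calculation. How high is the barrier? The climb comes out as a barrier in electronic energy above the minimum at the reactant end of the path at B3LYP-D3(BJ)/def2-SVP in the gas phase that comes to 40.2 kcal/mol. Right beside it stands a barrier in electronic energy above the minimum at the reactant end of the path at ωB97M-V/def2-TZVP//B3LYP-D3(BJ)/def2-SVP in the gas phase that comes to 41.4 kcal/mol.

I walk on along the path, and I look at C8-N1 and C8-O4 again. At 98% of the stretch of the path in which the bonds change the electronic energy at B3LYP-D3(BJ)/def2-SVP in the gas phase is 4.7 kcal/mol above the minimum at the reactant end of the path, with C8-N1 at 1.50 Å (bond order 0.94), C8-O4 at 2.19 Å (0.05). At 98% of that stretch the path is not yet at its end: the energy there lies 22.9 kcal/mol above the minimum at the product end of the path. For the step as drawn, the calculation gives a -18.2 kcal/mol reaction energy in electronic energy between the minima at the two ends of the path at B3LYP-D3(BJ)/def2-SVP in the gas phase.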